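The one bond that has to be made in `O=C/[CH:5]=[CH:1]/[CH:8]=[CH:7]\[CH:3]=[C:9]=[O:4]>>O=C[C@@H:5]1[C:9](=[O:4])[CH:3]=[CH:7][CH:8]=[CH:1]1` is C9-C5; the rest of the change is a reshuffling of double bonds. The step drawn here, read from left to right, is a six-electron ring closure of a dienylketene to a cyclohexa-2,4-dienone. The reactant is an open chain. At one end stands C9, the central ketene carbon, double-bonded to both C3 and O4. At the other stands C5, which carries a formyl group and one hydrogen. Between them, C5-C1 and C7-C8 are drawn as double bonds, and C8-C1 and C3-C7 as single bonds. In the product, C9 is a ring ketone carbon. C9-C3 drops to a single bond, C3-C7 rises to a double bond, C7-C8 drops to a single bond, C8-C1 rises to a double bond and C1-C5 drops to a single bond. C5, bonded to C1, C9, the formyl carbon and one hydrogen, is a stereocentre of the six-membered ring, drawn in one configuration. Every barrier here is an electronic energy at B3LYP-D3(BJ)/def2-SVP; no structure was relaxed in a solvent model: each such model acts on the gas-phase geometries as they are; each barrier stands above the minimum at the reactant end of the path. This step has a barrier of 6.4 kcal/mol in the gas phase and one of 6.5 kcal/mol in a conductor-like polarizable continuum model of toluene; that makes a shift of +0.1 kcal/mol. In the class as counted, 67 steps, a median shift of -0.2 kcal/mol is found, and a span of -0.3 kcal/mol to -0.1 kcal/mol for eight of ten; this step belongs to those counted and lies above that span. For a further step that belongs to this class, its barrier in the gas phase less 0.2 kcal/mol stands for the one in the conductor-like model of toluene, plus or minus 0.1 kcal/mol, the farthest that the span runs from its median; the margin takes up the spread of the shift: how near a continuum model comes to a real solvent is another matter. For the step at hand, 6.4 kcal/mol less 0.2 kcal/mol gives 6.2 kcal/mol; the barrier computed in the conductor-like model of toluene is 6.5 kcal/mol, so that 0.3 kcal/mol lies between the two, outside the margin; had nothing been taken off, only 0.1 kcal/mol would lie between the two: this step is served better without the rule.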